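Read from the drawn structures, partner A is `[H]/N=[C-:9]\[NH+:1]=[N:8]/C`, which bears N1, N8 and C9, and partner B is `[CH4:6]`, which bears H6 and C6. In partner A, C9 carries a formal negative charge and sits between an imino nitrogen and the protonated, formally positive N1. N1 is drawn with a double bond to N8, and N8 bears a methyl group. Partner B offers nothing but four equivalent bonds from carbon to hydrogen. The whole change is `[H]/N=[C-:9]\[NH+:1]=[N:8]/C.[CH4:6]>>[H]/N=[C:9](\[NH:1][NH:8]C)[CH3:6]`. C6-C9 forms, N8-H6 forms and C6-H6 breaks, and the formal charges on C9 and N1 are gone in the product `[H]/N=C(/C)NNC`.

The forecaster reasoned that methane would be an unwilling partner, since its bond to hydrogen is strong and unpolarised and no neighbouring group could steady a developing charge or radical at C6. It reasoned that the charge-separated partner should be reactive, since cancelling the charges would pay back energy. The forecaster concluded that the barrier should nevertheless exceed that of ordinary cycloadditions. The forecaster thought that the hydrogen transfer to the basic nitrogen end would be the easier part, so that C6-H6 would be markedly stretched. It expected the carbon-carbon contact to remain long, so that C6-H6 would be further along than C6-C9.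

How does the saddle point look? The optimised structure has 2.30 Å for C6-C9 and 1.41 Å for N8-H6 and 1.29 Å for C6-H6 at the transition state. On the carbon-carbon contact, the forecast of 2.20 Å for C6-C9 is 0.10 Å shorter than the calculated value and counts as a hit. The forecast of 1.35 Å for C6-H6 is 0.06 Å longer than the calculated value and counts as a hit.

How far each bond has come is a matter of bond orders; the bond orders are of Wiberg's kind, in the IAO basis and the charges are IAO charges, at B3LYP-D3(BJ)/def2-SVP. For the hydrogen in flight, at the transition state, C6-H6 and N8-H6 are about equally far along. By the same count, C6-H6 has covered 40% of the way to its product bond order at the transition state, and C6-C9 has covered 29% of the way to its product bond order. Concerning these two bonds, the blind forecast that C6-H6 would be further along than C6-C9 at the transition state has the numbers leaning in its favour: they put C6-H6 ahead, though not by enough on every measure for a firm call. As to its place between the two ends, this is an early transition state, and the path runs in one stage.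

What does it cost to reach this geometry? For the energies, the level is ωB97M-V/def2-TZVP//B3LYP-D3(BJ)/def2-SVP in the gas phase and the energies are given in electronic energy, unless something else is named; a barrier is counted from the separated molecules. Split between the two molecules, the 23.9 kcal/mol of electronic energy to distort partner A, the 18.1 kcal/mol of electronic energy to distort partner B and the electronic interaction energy of -20.0 kcal/mol between them add up to the barrier of 22.0 kcal/mol in electronic energy above the separated molecules at B3LYP-D3(BJ)/def2-SVP in the gas phase. With the better energy on the same geometry, the calculation gives a barrier of 22.4 kcal/mol in electronic energy above the separated molecules at ωB97M-V/def2-TZVP//B3LYP-D3(BJ)/def2-SVP in the gas phase. For the height of the climb, the blind forecast of 45.0 kcal/mol for the barrier in electronic energy above the separated molecules at ωB97M-V/def2-TZVP//B3LYP-D3(BJ)/def2-SVP in the gas phase lies 22.6 kcal/mol over the calculated value.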